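`[CH:5]#[N+:1][O-:3].CC(C)OC(=O)[CH:4]=[CH2:8]`

Reacting atoms and what sits on them come before anything else. In the three-atom unit, C5 carries one hydrogen and nothing further, N1 stands in the middle with a formal plus charge, and O3 is the terminal atom with a formal minus charge. In the alkene the two carbons differ: C8 is a bare methylene end, while C4 carries one hydrogen and the ester group, attached through its carbonyl carbon. The isopropyl group hangs on the ester's other oxygen and takes part in no bond change.

Written out, the reaction is `[CH:5]#[N+:1][O-:3].CC(C)OC(=O)[CH:4]=[CH2:8]>>CC(C)OC(=O)[C@H:4]1[O:3][N:1]=[CH:5][CH2:8]1`.

Each partner offers two ends: C5 and O3 on one side, C8 and C4 on the other. The drawing pairs them C5 to C8 and O3 to C4. The product has one five-membered ring, running O3, N1, C5, C8, C4 and back to O3. Count the pi bonds: two in C5-N1 and one in C8-C4 on the left, one in C5-N1 on the right, with two new sigma bonds making up the difference. The formal charges on N1 and O3 are gone in the product, and the ring nitrogen N1 keeps its double bond to C5. C4 becomes a stereocentre with hydrogen, the ester group, O3 and C8 on it, and the drawing gives it one configuration. In the optimised transition state the reacting atoms form a ring of five atoms, and the ester's carbonyl group is s-cis to the reacting C8-C4 double bond.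

Energies are electronic, at B3LYP-D3(BJ)/def2-SVP; the barrier is counted from the complex of the two partners; each number in a solvent rests on single points at the gas-phase geometries and is set against the gas phase; 0.5 kcal/mol or less counts as about the same. The calculation gives this step a barrier of 12.3 kcal/mol in the gas phase. In the conductor-like model acetonitrile lowers the barrier by 0.2 kcal/mol and toluene lowers it by 0.1 kcal/mol: both count as about the same as in the gas phase. In SMD acetonitrile lowers the barrier by 0.6 kcal/mol and toluene lowers it by 0.3 kcal/mol: the second counts as about the same as in the gas phase. For each solvent the two continuum models, the conductor-like one and SMD, give barriers within 0.5 kcal/mol of each other. Charges are IAO charges. The labelled atoms are C5, N1 and O3 of the three-atom unit and C4 and C8 of the alkene: C5-C8 and O3-C4 form, C5-N1 drops from a triple to a double bond, C8-C4 drops to a single bond, and N1-O3 is drawn single on both sides. At the transition state the labelled atoms bear 0.19 e less charge, signs aside, than at the reactant end of the path. Take 100 steps computed alike whose labelled atoms bear over 0.10 e less charge, signs aside, at the transition state: acetonitrile in the conductor-like model lowers the barrier in 31 of them, leaves it about the same in 35 and raises it in 34; this step is among the 35 with about the same barrier; in SMD acetonitrile lowers this step's barrier.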